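`COC(=O)[C:1](C)=[N+:7]=[N-:3].CCS(=O)(=O)[C:4]#[N:6]`

The ring in which the bonds change holds five atoms, C1, N7, N3, N6 and C4, and they come from two molecules: `COC(=O)[C:1](C)=[N+:7]=[N-:3].CCS(=O)(=O)[C:4]#[N:6]>>CCS(=O)(=O)[C:4]1=[N:6][N:3]=[N:7][C@:1]1(C)C(=O)OC`. Two bonds form, C1-C4 and N3-N6, and C1-N7 drops to a single bond. C4-N6 is drawn triple on the left and double on the right. As drawn, from left to right, this step is a 1,3-dipolar cycloaddition of a diazo compound to a cyano group.

What does it cost to reach the saddle point of this step? A sceptic asks something else ahead of that: what is a height counted in, and counted from where? Is there one barrier here, or several numbers with the same name? And how far apart do those numbers lie?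

An agreed starting convention has to come before any figure. Unless something else is named, barriers are counted from the separated molecules and given in electronic energy, in the gas phase, at ωB97M-V/def2-TZVP//B3LYP-D3(BJ)/def2-SVP. On that footing the calculation finds a barrier of 10.3 kcal/mol at ωB97M-V/def2-TZVP//B3LYP-D3(BJ)/def2-SVP in the gas phase, in electronic energy, above the separated molecules.

Is a bare electronic height enough? Molecules vibrate, and the vibrations have to be brought into the count. Zero-point energy is the vibrational energy that a molecule retains even in its lowest vibrational state. With that term included, the saddle point comes out at a barrier of 11.5 kcal/mol at ωB97M-V/def2-TZVP//B3LYP-D3(BJ)/def2-SVP in the gas phase, in electronic energy with zero-point energy, above the separated molecules. What about heat content? For enthalpy the figure is a barrier of 10.9 kcal/mol at ωB97M-V/def2-TZVP//B3LYP-D3(BJ)/def2-SVP in the gas phase, in enthalpy, above the separated molecules.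

Free energy is the next question, and it brings choices of its own. The harmonic treatment yields a barrier of 25.7 kcal/mol at ωB97M-V/def2-TZVP//B3LYP-D3(BJ)/def2-SVP in the gas phase, in free energy (harmonic, 1 atm), above the separated molecules. Does the handling of the low modes matter? Treating them after Grimme brings a barrier of 26.3 kcal/mol at ωB97M-V/def2-TZVP//B3LYP-D3(BJ)/def2-SVP in the gas phase, in free energy (low modes after Grimme, 1 atm), above the separated molecules. The standard state is a convention as well, and it has to be named. Changing it, with the low modes handled in the same way, leaves a barrier of 24.4 kcal/mol at ωB97M-V/def2-TZVP//B3LYP-D3(BJ)/def2-SVP in the gas phase, in free energy (low modes after Grimme, 1 M), above the separated molecules.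

Now the other half of the convention. Until now the zero has been the separated molecules, yet the two partners also form a complex, and that minimum is a starting point of its own. Counted from the complex, the electronic figure is a barrier of 15.5 kcal/mol at ωB97M-V/def2-TZVP//B3LYP-D3(BJ)/def2-SVP in the gas phase, in electronic energy, above the complex of the two partners. The free-energy setting used last, from that same zero, gives a barrier of 17.9 kcal/mol at ωB97M-V/def2-TZVP//B3LYP-D3(BJ)/def2-SVP in the gas phase, in free energy (low modes after Grimme, 1 M), above the complex of the two partners.

How far apart do the two zeros lie at the level of the geometries? Counted from the complex of the two partners the barrier in electronic energy at B3LYP-D3(BJ)/def2-SVP in the gas phase is 10.1 kcal/mol higher than counted from the separated molecules. Keep basis-set superposition in mind: with a double-zeta basis, partners that sit close use each other's basis functions, so the complex and the saddle point both come out a few kcal/mol too low relative to the separated molecules.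

Where does the step lead, once the ring of `CCS(=O)(=O)C1=NN=N[C@]1(C)C(=O)OC` is closed? The step has a -12.9 kcal/mol reaction energy at ωB97M-V/def2-TZVP//B3LYP-D3(BJ)/def2-SVP in the gas phase, in electronic energy, between the minima at the two ends of the path. It also shows a -8.5 kcal/mol reaction energy at B3LYP-D3(BJ)/def2-SVP in the gas phase, in electronic energy, between the minima at the two ends of the path.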